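Question: how high is the barrier of the step below at each level of theory, and how far does each single-point level stand from the level at which the geometry was found?

The step is drawn as `CCC[C:6](/[CH:9]=[CH:7]\[CH3:1])=[O:3]>>CCC/[C:6](=[CH:9]/[CH:7]=[CH2:1])[OH:3]`. On the left, C6 is the carbonyl carbon: it carries O3 through a double bond, a propyl chain, and the vinylic carbon C9. C9 is joined by a double bond to C7, and C7 carries the methyl carbon C1, which holds H1. On the right, the former H1 sits on O3, and C1 has become a terminal methylene group. The propyl chain stays on C6 and takes no part in the bond changes as drawn.

Reading the two sides against each other, H1-C1 breaks and H1-O3 forms. C1-C7 rises to a double bond, and C9-C6 rises to a double bond. C7-C9 drops to a single bond, and C6-O3 drops to a single bond. As drawn, from left to right, this step is a [1,5] sigmatropic shift of hydrogen from a methyl group, cis to the carbonyl group, to the oxygen of an enone or enal, giving a dienol.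

The saddle point and the minima on both sides were optimised at B3LYP-D3(BJ)/def2-SVP. On those structures, PBE0-D3(BJ)/def2-TZVP and ωB97M-V/def2-TZVP are single points. How high is the barrier at each of these levels, and which way does each single point shift it? Unless the sentence names something else, read every energy as electronic energy at B3LYP-D3(BJ)/def2-SVP in the gas phase and every barrier as measured from the reactant at its lowest located minimum.

The optimised structures carry a barrier that comes to 29.1 kcal/mol in electronic energy above the reactant at its lowest located minimum at B3LYP-D3(BJ)/def2-SVP in the gas phase. The first single point yields a barrier that comes to 27.9 kcal/mol in electronic energy above the reactant at its lowest located minimum at PBE0-D3(BJ)/def2-TZVP//B3LYP-D3(BJ)/def2-SVP in the gas phase. The second single point yields a barrier that comes to 31.8 kcal/mol in electronic energy above the reactant at its lowest located minimum at ωB97M-V/def2-TZVP//B3LYP-D3(BJ)/def2-SVP in the gas phase.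

Now the two ends of the step. Between them the calculation places a reaction energy of 10.6 kcal/mol in electronic energy between the reactant and the product, each at its lowest located minimum at B3LYP-D3(BJ)/def2-SVP in the gas phase. The first single point yields a reaction energy of 8.7 kcal/mol in electronic energy between the reactant and the product, each at its lowest located minimum at PBE0-D3(BJ)/def2-TZVP//B3LYP-D3(BJ)/def2-SVP in the gas phase. The second single point yields a reaction energy of 9.9 kcal/mol in electronic energy between the reactant and the product, each at its lowest located minimum at ωB97M-V/def2-TZVP//B3LYP-D3(BJ)/def2-SVP in the gas phase.

What remains is the size of each shift in the barrier, taken in the same order. In electronic energy in the gas phase, the change from B3LYP-D3(BJ)/def2-SVP to PBE0-D3(BJ)/def2-TZVP//B3LYP-D3(BJ)/def2-SVP lowers the barrier, counted from the reactant at its lowest located minimum, by 1.2 kcal/mol. For the second single point, in electronic energy in the gas phase, the change from B3LYP-D3(BJ)/def2-SVP to ωB97M-V/def2-TZVP//B3LYP-D3(BJ)/def2-SVP raises the barrier, counted from the reactant at its lowest located minimum, by 2.7 kcal/mol.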